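A: Start with the reactant, `CCN1C[C@H]1C`, or with labels `C[C@H]1[N:2]([CH2:7]C)[CH2:1]1`. A three-membered ring holds N2, C1 and a carbon with a methyl group. N2 also carries an ethyl group through C7.

B: And the products?

A: They are `C[CH-][N+]1=C[C@H]1C` and `[H][H]`. Written whole, the step is `C[C@H]1[N:2]([CH2:7]C)[CH2:1]1>>C[C@H]1[N+:2]([CH-:7]C)=[CH:1]1.[H][H]`. H7 sits on C7 and H1 sits on C1. Both carbons are bonded to N2.

B: Then the drawing asks for three events. C7-H7 breaks, C1-H1 breaks, and H7-H1 forms. What is left behind?

A: As drawn, a positive formal charge on N2, a negative one on C7, and a double bond from N2 to C1 inside the ring.

B: How high is the barrier for that, if nothing has been done for this molecule yet?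

A: For that number I turn to related reactions. What do the members share?

What makes these reactions one class: H7-H1 forms, C7-H7 and C1-H1 break, and C7-N2 changes its bond order; one reactant molecule; the data set of Grambow, Pattanaik and Green, computed anew at B3LYP-D3(BJ)/def2-SVP. Nothing else is shared by rule. The numbers of the class are counted over 35 of the reactions of this class from the data set of Grambow, Pattanaik and Green that we have computed anew, each with a path of our own that joins its two ends.

B: Before you quote energies, say what they are.

A: By convention, what follows is electronic energy at ωB97M-V/def2-TZVP on geometries from B3LYP-D3(BJ)/def2-SVP in the gas phase wherever nothing else is named, with each barrier counted from the minimum at the reactant end of the path. The anchor is a median barrier of the class of 89.1 kcal/mol in electronic energy above the minimum at the reactant end of the path.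

B: And the upper end of the spread?

A: There the card has a 90th-percentile barrier of the class of 92.9 kcal/mol.

B: What does the card say for our aziridine itself?

A: In the end, the class card's estimate of 89.0 kcal/mol for the barrier in electronic energy above the minimum at the reactant end of the path at ωB97M-V/def2-TZVP//B3LYP-D3(BJ)/def2-SVP in the gas phase, made without this reaction, came out 0.7 kcal/mol too low.

B: How good is such a card when it is tested on its own members?

A: The test yields a mean absolute error of 5.1 kcal/mol for the card's own estimate of the barrier in electronic energy (the median of the other members), each member left out in turn. Counted another way, for 49% of the members the left-out estimate lies within two kcal/mol of the calculated barrier.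

B: Now the molecule's own energies.

A: The calculation finds an 89.7 kcal/mol barrier in electronic energy above the minimum at the reactant end of the path at ωB97M-V/def2-TZVP//B3LYP-D3(BJ)/def2-SVP in the gas phase. Between the ends of the path lies a reaction energy of 77.9 kcal/mol in electronic energy between the minima at the two ends of the path at ωB97M-V/def2-TZVP//B3LYP-D3(BJ)/def2-SVP in the gas phase.

B: Where on the path does the saddle point sit?

A: A word on the yardstick: the bond orders are of Wiberg's kind, in the IAO basis, at B3LYP-D3(BJ)/def2-SVP. By that yardstick, the transition state is late, and C1-H1 and H7-H1 are about equally far along at the transition state.

B: On to the lengths. What does the spread look like for the bond from C7 to its hydrogen?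

A: The card spans a 10th-percentile C7-H7 length of 1.73 Å at the transition states of the class and a 90th-percentile C7-H7 length of 2.01 Å. For the new bond between the hydrogens it has a 90th-percentile H7-H1 length of 0.93 Å.

B: And the card's estimates for our three bonds?

A: For the new bond, the class card's estimate of 0.90 Å for H7-H1 at the transition state, made without this reaction, came out exactly right. For the bond at C7, the class card's estimate of 1.88 Å for C7-H7 at the transition state, made without this reaction, came out 0.13 Å too short. For the ring carbon's bond, the class card's estimate of 1.72 Å for C1-H1 at the transition state, made without this reaction, came out 0.04 Å too long.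

B: What does the optimised saddle point itself have?

A: It has 0.90 Å for H7-H1 and 2.01 Å for C7-H7 and 1.68 Å for C1-H1 at the transition state.

B: How do the two breaking bonds stand to one another?

A: At that geometry, C7-H7 at the transition state, 2.01 Å, is longer than C1-H1, 1.68 Å.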